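The groups on the reacting atoms can be read off `CCC[C:3](COC)=[O+:1][BH3-:6]>>CCC[C@H:3](COC)[O:1][BH2:6]`.

As drawn, from left to right, this step is a hydride shift from boron to carbon in the Lewis adduct of a borane and a carbonyl compound.

Which groups sit on the reacting atoms? C3 bears a propyl chain and a methoxymethyl group, and it is drawn with a double bond to O1. O1 carries a positive formal charge and a single bond to B6. B6 carries a negative formal charge and three hydrogens, H6 among them.

Which bonds change? H6-C3 forms and B6-H6 breaks, in the same step. C3-O1 drops to a single bond.

What does the product carry at these atoms? C3 has four different neighbours: the former H6, O1, the propyl chain and the methoxymethyl group. The product is drawn with one configuration at C3. B6 bears two hydrogens, and neither O1 nor B6 has a formal charge.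

No structure was relaxed in a solvent model: each such model acts on the gas-phase geometries as they are; the level is B3LYP-D3(BJ)/def2-SVP throughout, and the kind of energy is electronic; a barrier is counted from the reactant at its lowest located minimum.

For this step the calculation gives a barrier of 17.3 kcal/mol in the gas phase and of 19.2 kcal/mol in a conductor-like polarizable continuum model of acetonitrile, a shift of +1.9 kcal/mol with the change of medium.

Looking at all 257 counted steps of this class, eight of ten shifts lie from +2.0 kcal/mol to +3.4 kcal/mol, around a median of +2.8 kcal/mol; this step belongs to those counted and lies below that span.

When a further step of the class is taken up, add 2.8 kcal/mol to its barrier in the gas phase to estimate the one in the conductor-like model of acetonitrile; the margin that goes with the estimate is 0.8 kcal/mol, the farthest that the span runs from its median; the margin is on the shift alone, not on how true the continuum model is.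

With this step's own numbers the rule reads 17.3 kcal/mol plus 2.8 kcal/mol, or 20.1 kcal/mol; the barrier computed in the conductor-like model of acetonitrile is 19.2 kcal/mol; the gap, 0.9 kcal/mol, lies outside the margin; without the 2.8 kcal/mol of the rule the gap is 1.9 kcal/mol.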